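`COc1ccc([C@@H:1]2[CH2:3][C:6](C(F)(F)F)=[N:4]2)cc1>>COc1ccc(/[CH:1]=[N:4]/[C:6](C(F)(F)F)=[CH2:3])cc1`

`CO[C@H:1]1[CH2:3][C:6](C(F)(F)F)=[N:4]1>>CO/[CH:1]=[N:4]/[C:6](C(F)(F)F)=[CH2:3]`

The two reactions shown share their class: either one, taken from left to right as drawn, is a four-electron ring opening of a 1-azetine.

The two structures differ at one position, the group on C1: the 4-methoxyphenyl member has a 4-methoxyphenyl group there, the methoxy member a methoxy group. On the left-hand side of each reaction stands a four-membered ring of C1, C3, C6 and N4, with single bonds between C1 and C3, between C3 and C6 and between N4 and C1, and a double bond between C6 and N4. On the right-hand side stands an open chain in the sequence C1, N4, C6, C3. In both members C3-C1 breaks. C3-C6 rises to a double bond, and so does N4-C1. C6-N4 drops to a single bond. The changed group sits on C1 on both sides, directly on an atom whose bonds change: on the left-hand side C1 is one end of C3-C1, and on the right-hand side it is one end of the double bond N4-C1. In the methoxy member the oxygen of the group is the atom bonded to C1. In the 4-methoxyphenyl member a carbon of the benzene ring is the atom bonded to C1, and the methoxy group of that substituent stands para to this carbon, separated from C1 by the benzene ring.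

What is compared throughout is the electronic reaction energy at B3LYP-D3(BJ)/def2-SVP; the structures of reactants and products were optimised once, in the gas phase, and both media use them; either member's reaction energy is a difference between the reactant and the product, each at its lowest located minimum: right-hand side less left-hand side; reaction energies are ranked with their signs, the more negative being the lower, and not ranked at 1.0 kcal/mol or less apart.

In the gas phase the 4-methoxyphenyl member shows a reaction energy of -16.3 kcal/mol, the methoxy member one of -21.1 kcal/mol; the difference comes to 4.8 kcal/mol, and the lower value belongs to the methoxy member.

Taken in a conductor-like polarizable continuum model of acetonitrile, the reaction energy is -15.1 kcal/mol in the 4-methoxyphenyl member's case and -19.4 kcal/mol in the methoxy member's; the difference comes to 4.3 kcal/mol, and the lower value belongs to the methoxy member.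

The difference, the methoxy member's reaction energy less the 4-methoxyphenyl member's, is itself a reaction energy: that of a formal exchange, the methoxy member's reaction run forwards and the 4-methoxyphenyl member's run backwards.

The step from the gas phase to the conductor-like model of acetonitrile changes the reaction energy of the 4-methoxyphenyl member by +1.2 kcal/mol and that of the methoxy member by +1.7 kcal/mol: the difference goes from -4.8 kcal/mol to -4.3 kcal/mol, a change of 0.5 kcal/mol.

From 264 reactions of this class 313 pairs were formed and counted: a reaction energy shifts by 0.9 kcal/mol in the median, a difference by 0.4 kcal/mol (sizes only); eight in ten differences change by 0.8 kcal/mol at most; 232 pairs can be ranked in the gas phase, and in the conductor-like model of acetonitrile the ranking is unchanged in 218, reversed in none and lost, as too close, in 14; this pair was itself counted.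

Looking ahead to the next pair of this class, estimate the difference in the conductor-like model of acetonitrile by the one in the gas phase; eight times out of ten the two lie within 0.8 kcal/mol; the ranking is kept in 218 of 232 ranked pairs; single reaction energies are shifted at least twice as much, 0.9 kcal/mol against 0.4 kcal/mol in the median; whether the continuum model is right in itself, these counts do not say.

For this pair the rule is off by 0.5 kcal/mol, a miss within the 0.8 kcal/mol that covers eight pairs in ten; and the methoxy member keeps the lower reaction energy from the gas phase to the conductor-like model of acetonitrile.

How often such an estimate holds was counted on some computed cases of the class; for further cases it may hold less often.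

On the same geometries the more reliable ωB97M-V/def2-TZVP gives gas-phase reaction energies of -9.2 kcal/mol for the 4-methoxyphenyl member and -15.1 kcal/mol for the methoxy member.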